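`CC(C)O[C:5](=[O:1])[CH:3]=[C:7]=[O:9].[CH2:2]=[O:6]>>CC(C)O[C:5]1=[CH:3][C:7](=[O:9])[O:6][CH2:2][O:1]1`

`CC(C)O[C:5](=[O:1])[CH:3]=[C:7]=[O:9].CC(C)[CH:2]=[O:6]>>CC(C)O[C:5]1=[CH:3][C:7](=[O:9])[O:6][C@H:2](C(C)C)[O:1]1`

The pair shown is made of two reactions of a single class: from left to right as drawn, a [4+2] cycloaddition of an alpha-oxoketene with a carbonyl compound to a 1,3-dioxin-4-one each time.

The hydrogen member and the isopropyl member share one alpha-oxoketene on the left-hand side: C5 carries an isopropoxy group and a double bond to O1, and it is joined through C3 to C7, which bears O9. Beside it stands a carbonyl compound with the double bond C2-O6. The right-hand side of each reaction is a single molecule with a six-membered ring. Its ring atoms, in order, are C5, C3, C7, O6, C2 and O1. The right-hand side has two bonds that the left-hand side lacks, O1-C2 and C7-O6, and these are the same in both reactions. No bond is gone outright: C2-O6, O1-C5 and C3-C7 each drop to a single bond, and C5-C3 rises to a double bond. The one group that is changed is the substituent on C2: a hydrogen in the hydrogen member, an isopropyl group in the isopropyl member. On each side it sits directly on C2, an atom whose bonds change: at the carbonyl carbon on the left-hand side, and at the ring carbon between O1 and O6 on the right-hand side.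

The reaction energies compared are electronic ones, from the single level B3LYP-D3(BJ)/def2-SVP; lower means further towards the negative; at 1.0 kcal/mol or less apart, two reaction energies are too close to call; structures are not part of the comparison: reactants and products are the gas-phase ones in both media; a reaction energy is, for both members, the difference between the separate, relaxed molecules of the two sides, left-hand side subtracted from right-hand side.

For the reaction energy in the gas phase the calculation returns -24.0 kcal/mol for the hydrogen member and -22.3 kcal/mol for the isopropyl member; the hydrogen member's reaction energy is the lower of the two, by 1.7 kcal/mol.

The hydrogen member's reaction energy in a conductor-like polarizable continuum model of acetonitrile amounts to -25.3 kcal/mol, the isopropyl member's to -22.4 kcal/mol; the two differ by 2.9 kcal/mol, with the hydrogen member the lower.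

The isopropyl member's reaction energy less the hydrogen member's equals the energy of an exchange on paper, in which the isopropyl member's reaction runs forwards and the hydrogen member's backwards.

As the medium changes, the hydrogen member's reaction energy shifts by -1.3 kcal/mol, the isopropyl member's by -0.1 kcal/mol; the difference was +1.7 kcal/mol and becomes +2.9 kcal/mol: a change of 1.2 kcal/mol.

For this class the count runs over 824 pairs, which draw on 468 reactions: by size, reaction energies shift by 1.7 kcal/mol in the median and differences change by 0.5 kcal/mol; eight in ten differences change by no more than 1.1 kcal/mol; of 551 pairs with a lower member in the gas phase, that member is still the lower in the conductor-like model of acetonitrile in 502, the other one in 1, and the call is too close in 48; this pair was itself counted.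

Given a further pair from this class, carry the difference in the gas phase over unchanged; eight times out of ten the difference in the conductor-like model of acetonitrile lies within 1.1 kcal/mol of that; in 502 of the 551 ranked pairs the lower member stays the same; for a single reaction energy the median shift is 1.7 kcal/mol, two times the difference's 0.5 kcal/mol or more; the counts compare one setting with the other and give no verdict on the continuum model.

This pair: a change of 1.2 kcal/mol in the difference, outside the 1.1 kcal/mol that covers eight pairs in ten; in the gas phase as in the conductor-like model of acetonitrile, the lower reaction energy belongs to the hydrogen member.

How often such an estimate holds was counted on some computed cases of the class; for further cases it may hold less often.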